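`C/[N:2]=[N+:5](\C)[N-:9]C(=O)C(F)(F)F.C1CC1[CH:3]=[CH2:8]`

Methyl on N2, methyl on N5, a trifluoroacetyl group on N9, cyclopropyl on C3 and two hydrogens on C8: that is what stands at the reacting atoms in `C/[N:2]=[N+:5](\C)[N-:9]C(=O)C(F)(F)F.C1CC1[CH:3]=[CH2:8]>>C[N:2]1[N:5](C)[N:9](C(=O)C(F)(F)F)[CH2:8][C@H:3]1C1CC1`. As drawn, from left to right, this step is a 1,3-dipolar cycloaddition of an azimine to an alkene.

The azimine is a chain of three nitrogens, N2, N5 and N9, and the whole molecule is neutral with separated formal charges: plus on N5, minus on N9. N2 is joined to N5 by a double bond, and N5 to N9 by a single bond. Each end of the chain has one substituent, and N5 in the middle has its own methyl group as well. N9 is bonded directly to the carbonyl carbon of the trifluoroacetyl group, and the three fluorines stand on the carbon next to that carbonyl. The alkene is vinylcyclopropane: C3 and C8 share the double bond, C3 carries one hydrogen and the cyclopropyl group, and C8 is the methylene end.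

The two ends of the nitrogen chain each take one alkene carbon. N2 pairs with C3, the carbon bearing the cyclopropyl group, and N9 pairs with the methylene end C8. N2-C3 forms and N9-C8 forms. In the same step N2-N5 drops to a single bond and C3-C8 drops to a single bond. New in the product is a five-membered ring of three nitrogens and two carbons, with no formal charges left on N5 or N9. C3, now a stereocentre, keeps its cyclopropyl group, whose three-membered ring is intact as drawn.

Gas phase, electronic energies, barriers from the separated molecules; the geometries come from B3LYP-D3(BJ)/def2-SVP. The path computed for this step runs through the endo saddle point. This step's barrier reads 13.4 kcal/mol at M06-2X/def2-TZVP and 13.0 kcal/mol at ωB97M-V/def2-TZVP, a move by -0.4 kcal/mol. Its class, 154 steps computed alike, has a median of -0.6 kcal/mol for that change, with eight of ten from -1.4 kcal/mol to +0.2 kcal/mol: this step lies inside that span. In eight of ten or more of these steps the class's median, added to the barrier at M06-2X/def2-TZVP, gave the barrier at ωB97M-V/def2-TZVP to within 0.8 kcal/mol: on a next step of the class computed alike allow for that much. This step's own sum, 12.8 kcal/mol, misses its barrier at ωB97M-V/def2-TZVP by 0.2 kcal/mol: within the allowance.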